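Two bonds have to break in `CCO[C@]1(C)C[C@@H:3]2[CH:4]=[CH:1][C@H:7]1[N:2]=[N:5]2>>CCO[C@]1(C)C[CH:3]=[CH:4][CH:1]=[CH:7]1.[N:5]#[N:2]`, C3-N5 and N2-C7, and no bond between new partners has to be made. The reactant is one molecule, a six-membered ring of carbon atoms crossed by a two-nitrogen link, with an ethoxy group and a methyl group on one ring carbon. That quaternary carbon is bonded to C7 and to a methylene carbon, and the methylene carbon is bonded to C3. C7 and C3 each carry one hydrogen and one nitrogen, N2 on C7 and N5 on C3, with a double bond drawn between N2 and N5. The remaining ring atoms, C4 and C1, link C3 to C7; each has one hydrogen, and a double bond joins them. Neither nitrogen carries a substituent. N5-N2 becomes the triple bond of the dinitrogen that leaves. In the ring, C1-C4 drops to a single bond, while C3-C4 and C7-C1 each rise to a double bond. The carbon product is a diene in which C3 and C7 bear one hydrogen each and no nitrogen.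

For this reaction's class there is a card (the numbers of one class's reactions, counted together), made from 37 reactions that we computed ourselves; as drawn, each is a retro-Diels-Alder loss of dinitrogen from the bridged adduct of an azine and an alkene or allene; without exception they start from the adduct of 3-methyl-1,2,4,5-tetrazine, pyridazine or a 1,2,4-triazine, and ethene, a monosubstituted alkene, an (E)-1,2-disubstituted alkene, a 1,1-disubstituted alkene or a cyclopropene; their size: 9 to 12 non-hydrogen atoms in all. The setting: electronic energy, ωB97M-V/def2-TZVP//B3LYP-D3(BJ)/def2-SVP, the gas phase; a barrier is measured from the minimum at the reactant end of the path. From 8.8 kcal/mol to 11.4 kcal/mol run the middle eight tenths of the card's barriers; the median of all is 10.0 kcal/mol. With each member left out in turn, the median of the others misses its barrier by 0.8 kcal/mol on the mean and comes within two kcal/mol for 92% of them. Estimated from the other members alone, this reaction's barrier is 10.0 kcal/mol. This reaction's calculated barrier is 8.6 kcal/mol. Of the card's barriers eight in ten fill a range, and this one lies under its lower end. By 1.4 kcal/mol the estimate is too high: a miss larger than the card's mean error, 0.8 kcal/mol. Of the two breaking bonds the card counts, in each reaction, the shorter and the longer; at the saddle point, in eight of ten of the card's reactions one breaking bond measures between 1.79 Å and 1.82 Å (C3-N5, set beside the card's shorter ones; the two are equally long here); the card's estimate is 1.81 Å, the calculated length 1.81 Å; in eight of ten of the card's reactions the other breaking bond measures between 1.81 Å and 1.84 Å (N2-C7, set beside the card's longer ones); the card's estimate is 1.83 Å, the calculated length 1.81 Å.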